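Let us put the reactant on the board, `C[C:9](=O)[N:8](C)N[C:6](=O)[NH2:2]`, and simply read what sits where. N8 carries a methyl group, the acetyl carbon C9, and the second nitrogen of the hydrazine unit. That second nitrogen is bonded to C6, a carbonyl carbon whose other neighbour is the terminal amino nitrogen N2. C9 has its own oxygen and its own methyl group. On the product side we draw `C[N:8]1N[C:6]1=O` and `C[C:9](=O)[NH2:2]`. The cyclic product is a three-membered ring made of two nitrogens and one carbonyl carbon; the other product is the acetyl group with the amino nitrogen attached.

Now the bookkeeping. N8-C6 forms and C9-N2 forms. C6-N2 breaks and N8-C9 breaks. The reacting atoms C9, N2, C6 and N8 make a ring of four atoms at the transition state, so two carbon-nitrogen bonds are swapped for two others.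

What would one expect from the drawing alone? The forecaster reasoned that both breaking bonds are strong amide-type bonds and that both nitrogens should be poor nucleophiles. It reasoned that a four-atom exchange would offer poor orbital overlap, so the barrier was expected to be very high. The forecaster pictured the acetyl transfer as the easier part, with N8-C9 expected to weaken and free the lone pair on N8. Only then, the forecaster thought, could N8 close onto C6. From that staggering the forecaster inferred that the path would run in two stages through one transition state. The forecaster argued that the small-ring product should lie above the reactant in energy, so the transition state was expected to come late.

Now we walk the path. Two conventions before anything else: unless something else is named, an energy here is an electronic energy at B3LYP-D3(BJ)/def2-SVP in the gas phase, and a barrier is counted from the minimum at the reactant end of the path. Also, bond orders are Wiberg bond orders in the IAO basis.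

We look at the start of the stretch and ask where the four atoms stand and what has been paid: at 1% of the stretch of the path in which the bonds change the electronic energy at B3LYP-D3(BJ)/def2-SVP in the gas phase is 41.3 kcal/mol above the minimum at the reactant end of the path, with N8-C6 at 2.17 Å (bond order 0.05), C9-N2 at 2.39 Å (0.05), C6-N2 at 1.40 Å (1.09), N8-C9 at 1.43 Å (1.03).

The next thing to watch is the top of the profile. The calculation finds a barrier of 85.6 kcal/mol in electronic energy above the minimum at the reactant end of the path at B3LYP-D3(BJ)/def2-SVP in the gas phase. Beside it, on the same geometries, stands a barrier of 84.3 kcal/mol in electronic energy above the minimum at the reactant end of the path at ωB97M-V/def2-TZVP//B3LYP-D3(BJ)/def2-SVP in the gas phase. On the height: the blind forecast of 55.0 kcal/mol for the barrier in electronic energy above the minimum at the reactant end of the path at B3LYP-D3(BJ)/def2-SVP in the gas phase lies 30.6 kcal/mol under the calculated value.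

Where does this top lie? The transition state lies at 55% of the stretch of the path in which the bonds change. As for its position, the blind forecast that the transition state would be late does not hold: judged by how far the bond changes have come, the transition state is central.

Past the top we check the two new bonds to carbon and the two old ones once more: at 76% of the stretch of the path in which the bonds change the electronic energy at B3LYP-D3(BJ)/def2-SVP in the gas phase is 76.2 kcal/mol above the minimum at the reactant end of the path, with N8-C6 at 1.42 Å (bond order 0.90), C9-N2 at 1.44 Å (0.99), C6-N2 at 2.05 Å (0.23), N8-C9 at 2.17 Å (0.13).

Do the bonds change one by one? For the forming pair, along the path N8-C6 and C9-N2 change together. The blind forecast that N8-C9 would change before N8-C6 along the path stays open: the calculation does not settle it. Concerning the shape of the whole path, the forecast that the path would run in two stages does not hold: the path has a single stage.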